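What exactly changes at each atom when this methyl-bearing ring meets the alkene? Let us start from the groups on the reacting atoms in `C[c:3]1[n:4][cH:7][cH:9][n:8][n:2]1.CC(=O)O[CH:1]=[CH2:10]>>CC(=O)O[C@@H:1]1[C@H:9]2[CH:7]=[N:4][C@:3](C)([N:2]=[N:8]2)[CH2:10]1`.

As drawn, from left to right, this step is a Diels-Alder reaction of an azine with an alkene.

On the left stands a six-membered ring of three carbons and three nitrogens, and its reacting atoms, C3 and C9, lie opposite each other. C3 carries the methyl group and stands between N2 and N4. C9 carries a hydrogen and stands between N8 and C7. The partner is vinyl acetate: C1 carries one hydrogen and the oxygen of the ester group, and C10 is a methylene end.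

On the right stands a single bicyclic molecule. C3 and C9 are its bridgeheads, joined by three two-atom bridges: N2-N8, N4-C7 and C10-C1. Two bonds form: C3-C10 joins the methylene end to the methyl-bearing carbon, and C9-C1 joins the ester-bearing carbon to the ring carbon with the hydrogen. No atom leaves, and the C10-C1 double bond drops to a single bond. In the former ring, N2-N8 rises to a double bond and N4-C7 rises to a double bond. C3-N2, C3-N4, N8-C9 and C7-C9 each drop to a single bond.

By reaction energy is meant the difference between the separate, relaxed molecules of the two sides; all energies are electronic energies in the gas phase; both levels are run on one set of geometries, from B3LYP-D3(BJ)/def2-SVP.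

At B3LYP-D3(BJ)/def2-SVP this step's reaction energy is -14.3 kcal/mol; at B3LYP-D3(BJ)/def2-TZVP it is -9.3 kcal/mol: the reaction energy shifts by +5.0 kcal/mol.

In this class, with 586 steps counted, the shift has its median at +6.0 kcal/mol; +5.1 kcal/mol to +7.5 kcal/mol holds eight of ten; among those counted, this step lies under that span.

As to a further step of the class, its reaction energy at B3LYP-D3(BJ)/def2-SVP plus 6.0 kcal/mol stands for the one at B3LYP-D3(BJ)/def2-TZVP, usually to within 1.5 kcal/mol (how far the span above reaches from its median); that margin is on the change of level alone.

Applied to this step, the rule turns -14.3 kcal/mol into -8.3 kcal/mol (plus 6.0 kcal/mol), against -9.3 kcal/mol at B3LYP-D3(BJ)/def2-TZVP; the difference, 1.0 kcal/mol, is inside the margin; since the margin is the span's longer side, a step beyond the end nearer the median can still lie inside it.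

How often such an estimate holds was counted on some computed cases of the class; for further cases it may hold less often.

B3LYP-D3(BJ)/def2-TZVP puts this step's reaction energy too high: on the same geometries ωB97M-V/def2-TZVP gives -19.1 kcal/mol.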